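Start with the groups on the reacting atoms in `C[C:9](=[CH2:6])[C:4](F)=[CH2:5].FC[CH:1]=[O:7]>>C[C:9]1=[C:4](F)[CH2:5][C@H:1](CF)[O:7][CH2:6]1`. The diene carries a fluorine on C4 and a methyl group on C9, its two inner carbons, while its ends, C5 and C6, are bare methylene carbons. The aldehyde has a fluoromethyl group on its carbonyl carbon C1. On paper, C5-C1 forms and C6-O7 forms, and the new ring holds five carbons and one oxygen. In the product C4-C9 rises to a double bond, while C5-C4, C9-C6 and C1-O7 each drop to a single bond.

The step drawn here, read from left to right, is a hetero-Diels-Alder reaction of a diene with a heterodienophile.

The forecaster reasoned that the strong carbon-oxygen pi bond would make this aldehyde a poor partner for a simple diene. The fluoromethyl group on C1 was expected to make the aldehyde somewhat more electrophilic. The forecaster judged the net effect of the methyl group and the fluorine on the diene to be small. With no catalyst present, the barrier should stand somewhat above that of an all-carbon cycloaddition. The forecaster argued that turning two pi bonds into two sigma bonds should release energy clearly, and that the strong carbonyl pi bond should keep the gain below that of an all-carbon case.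

Now for the calculation, where the saddle point is endo and its reacting atoms form a ring of six. Here the level is ωB97M-V/def2-TZVP//B3LYP-D3(BJ)/def2-SVP in the gas phase, energies are told in electronic energy and a barrier is measured from the separated molecules, save where something else is named. The calculation gives a barrier of 21.6 kcal/mol above the separated molecules, in electronic energy at ωB97M-V/def2-TZVP//B3LYP-D3(BJ)/def2-SVP in the gas phase. The blind forecast of 27.0 kcal/mol for the barrier in electronic energy above the separated molecules at ωB97M-V/def2-TZVP//B3LYP-D3(BJ)/def2-SVP in the gas phase proved 5.4 kcal/mol too high.

A chemist planning a reaction will want to know which barrier is being quoted, and the same saddle point carries several. The first rung beyond the bare figure is a barrier of 23.7 kcal/mol above the separated molecules, in electronic energy with zero-point energy at ωB97M-V/def2-TZVP//B3LYP-D3(BJ)/def2-SVP in the gas phase. The next rung is a barrier of 22.8 kcal/mol above the separated molecules, in enthalpy at ωB97M-V/def2-TZVP//B3LYP-D3(BJ)/def2-SVP in the gas phase. Then comes a barrier of 36.7 kcal/mol above the separated molecules, in free energy (harmonic, 1 atm) at ωB97M-V/def2-TZVP//B3LYP-D3(BJ)/def2-SVP in the gas phase.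

The treatment of low modes after Grimme places the entropy of each vibration between that of a harmonic oscillator and that of a free rotor, closer to the rotor the softer the vibration, while zero-point energy and enthalpy stay harmonic. That treatment gives a barrier of 37.0 kcal/mol above the separated molecules, in free energy (low modes after Grimme, 1 atm) at ωB97M-V/def2-TZVP//B3LYP-D3(BJ)/def2-SVP in the gas phase.

The standard state is the last switch to flip. The harmonic route then arrives at a barrier of 34.8 kcal/mol above the separated molecules, in free energy (harmonic, 1 M) at ωB97M-V/def2-TZVP//B3LYP-D3(BJ)/def2-SVP in the gas phase. The low-mode route ends at a barrier of 35.1 kcal/mol above the separated molecules, in free energy (low modes after Grimme, 1 M) at ωB97M-V/def2-TZVP//B3LYP-D3(BJ)/def2-SVP in the gas phase.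

That leaves the question of where the step leads. The path ends with a reaction energy that comes to -26.6 kcal/mol between the minima at the two ends of the path, in electronic energy at ωB97M-V/def2-TZVP//B3LYP-D3(BJ)/def2-SVP in the gas phase. The geometry level shows a reaction energy that comes to -25.6 kcal/mol between the minima at the two ends of the path, in electronic energy at B3LYP-D3(BJ)/def2-SVP in the gas phase. The step delivers a reaction energy that comes to -30.3 kcal/mol between the separate, relaxed molecules of the two sides, in electronic energy at ωB97M-V/def2-TZVP//B3LYP-D3(BJ)/def2-SVP in the gas phase. On the overall balance, the blind forecast of -22.0 kcal/mol for the reaction energy in electronic energy between the separate, relaxed molecules of the two sides at ωB97M-V/def2-TZVP//B3LYP-D3(BJ)/def2-SVP in the gas phase proved 8.3 kcal/mol too high.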